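Both members are secondary amines, and both undergo the same change: `C[CH2:5][NH:8][CH2:3][CH2:2]C>>C/[CH:5]=[NH+:8]\[CH2-:3].C[CH3:2]` for the hydrogen member and `C[CH2:5][NH:8][CH:3](C)[CH2:2]C>>C/[CH:5]=[NH+:8]\[CH-:3]C.C[CH3:2]` for the methyl member. N8 stands between two carbon atoms. On one side is C5, which bears a methyl group and the hydrogen H5. On the other side is C3, which is bonded to C2, the methylene end of an ethyl group. As drawn, C5-H5 breaks, C3-C2 breaks and C2-H5 forms. Ethane, `CC`, departs, and the nitrogen fragment keeps a formal positive charge on N8 and a formal negative charge on C3. The reacting atoms form a ring of five atoms at the transition state. The one change between the members sits on C3, an atom that gives up a bond: C3 carries hydrogen in `CCCNCC` and a methyl group in `CCNC(C)CC`.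

From the structures one would expect two opposed effects of that methyl group. The forecaster reasoned that a methyl group on a carbon taking up negative charge should be an inductive penalty. The forecaster argued that the bond to a branched carbon should be the weaker one, and that the branched amine would start from a less comfortable minimum. The forecaster concluded that the second set of effects would outweigh the first, and it thought the methyl member would have the lower barrier by a few units.

For all energies that follow, the level is ωB97M-V/def2-TZVP//B3LYP-D3(BJ)/def2-SVP in the gas phase and the energies are given in electronic energy, unless something else is named; a barrier is counted from the minimum at the reactant end of the path. On the ordering of the two members, the blind forecast that the methyl member would have the lower barrier holds: the barrier in electronic energy above the minimum at the reactant end of the path at ωB97M-V/def2-TZVP//B3LYP-D3(BJ)/def2-SVP in the gas phase for the methyl member, 83.9 kcal/mol, is lower than that for the hydrogen member, 87.1 kcal/mol. The barrier in electronic energy above the minimum at the reactant end of the path at ωB97M-V/def2-TZVP//B3LYP-D3(BJ)/def2-SVP in the gas phase of the methyl member lies 3.2 kcal/mol below that of the hydrogen member. The blind forecast of 2.0 kcal/mol for the gap by which the methyl member would lie below the other, both barriers taken in electronic energy above the minimum at the reactant end of the path at ωB97M-V/def2-TZVP//B3LYP-D3(BJ)/def2-SVP in the gas phase, came out 1.2 kcal/mol too small, which counts as a hit.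

The transition states come next, and here by bond order is meant the Wiberg bond order in the IAO basis, at B3LYP-D3(BJ)/def2-SVP. The methyl group stands on C3. The bond to ask about at once is C3-C2, set against C5-H5 on the other side of N8. In the calculation, at the transition state of the hydrogen member, C3-C2 is further along than C5-H5. Likewise, at the transition state of the methyl member, C5-H5 is less advanced than C3-C2. As to the place on the path, the transition state is central in both members. Side by side, the two members are about the same in the mean share of their change in bond order that the three forming and breaking bonds have made, the share of its change in bond order that C2-H5 has made, the share of its change in bond order that C3-C2 has made, the share of its change in bond order that C5-H5 has made and the synchronicity, all at the transition state.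

Where the step ends is the remaining question, and the computed answer is that the reaction energy in electronic energy between the minima at the two ends of the path at ωB97M-V/def2-TZVP//B3LYP-D3(BJ)/def2-SVP in the gas phase for the methyl member, 47.5 kcal/mol, is higher than that for the hydrogen member, 45.9 kcal/mol. At the level of the geometries themselves the optimised structures yield a barrier for the hydrogen member of 79.7 kcal/mol in electronic energy above the minimum at the reactant end of the path at B3LYP-D3(BJ)/def2-SVP in the gas phase. The other amine shows a barrier for the methyl member of 75.8 kcal/mol in electronic energy above the minimum at the reactant end of the path at B3LYP-D3(BJ)/def2-SVP in the gas phase.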